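A: The forecaster saw the structures and the bonds that change, and it saw no number of the calculation. The step as drawn is `N[C:2](O)([NH:4][CH:9](O)[CH3:5])[CH3:8]>>N[C:2](O)=[CH2:8].[H]/[N:4]=[CH:9]/O.[CH4:5]`.

B: What can be read off that drawing?

A: C2 carries an amino group, a hydroxyl group, N4 and the methyl carbon C8, which holds H8. N4 is joined to C9, and C9 bears a hydroxyl group and the methyl carbon C5. C5-H8 forms, while C8-H8, C2-N4 and C9-C5 break. C2-C8 rises to a double bond, and C9-N4 rises to a double bond. The six atoms H8, C8, C2, N4, C9 and C5 make up the ring of the transition state.

B: What did the forecaster make of the cost?

A: It reasoned that H8 would leave one unactivated methyl group for another unactivated methyl carbon. It thought that a strong carbon-carbon bond would have to break along with a carbon-hydrogen bond. It judged that the hydroxyl and amino groups on C2 and the hydroxyl group on C9 would help somewhat, but that neither could lower that cost. The barrier was expected to be dominated by the bond-breaking work.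

B: And the geometry?

A: The forecaster pictured H8 near the midpoint between C8 and C5, slightly closer to C8. It expected the new bond to C5 to lag behind the cleavage of the old one. The saddle point was expected to stand centrally on the path.

B: Take the bond that H8 leaves.

A: The calculation has C8-H8 measuring 1.10 Å at the reactant end of the path and C8-H8 measuring 1.49 Å at the transition state. The forecast of 1.40 Å for C8-H8 came out 0.09 Å too short, which counts as a hit.

B: Now the receiving side.

A: The optimised structure has C5-H8 measuring 1.36 Å, on the way to C5-H8 measuring 1.10 Å at the product end of the path. The blind forecast of 1.45 Å for C5-H8 at the transition state came out 0.09 Å too long, which counts as a hit. For the pair at the saddle point, C5-H8 at the transition state, 1.36 Å, is shorter than C8-H8, 1.49 Å. The guess that H8 would sit slightly closer to C8 did not hold.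

B: What about the two bonds between heavy atoms?

A: The bond to nitrogen shows C2-N4 measuring 1.45 Å at the reactant end of the path and C2-N4 measuring 1.58 Å at the transition state. The carbon-carbon bond shows C9-C5 measuring 1.54 Å at the reactant end of the path and C9-C5 measuring 2.44 Å at the transition state.

B: Lengths alone leave the bonding open. What do the electrons say?

A: The bond orders are of Wiberg's kind, in the IAO basis and the charges are IAO charges, at B3LYP-D3(BJ)/def2-SVP. For the migrating hydrogen, the saddle point has a C5-H8 bond order of 0.53 at the transition state and a C8-H8 bond order of 0.41. Among the heavy atoms, the bond order of C9-C5 at the transition state, 0.24, is smaller than that of C2-N4, 0.78. The remaining pair of bonds stands at a C2-C8 bond order of 1.12 at the transition state and a C9-N4 bond order of 1.36.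

B: How far has each bond come?

A: C5-H8 has made 55% of its change in bond order, and C8-H8 has made 57% of its change in bond order. C2-N4 has made 22% of its change in bond order, while C9-C5 has made 76% of its change in bond order. The four forming and breaking bonds have made 52% of their change in bond order on average.

B: Where on the path does the saddle point stand?

A: The blind forecast that the transition state would be central holds: the saddle point is central.

B: What is the shape of the path around it?

A: The path has a single stage, with a synchronicity of 0.81 at the transition state. Along the path C8-H8 and C5-H8 change together, and along the path C9-C5 changes before C2-N4.

B: Which atoms carry the motion at the saddle point?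

A: The structure has a single imaginary frequency of 1348i cm-1. C8-H8 makes up 52% of the stretching of the four forming and breaking bonds in the imaginary mode, and C5-H8 makes up 47% of the stretching of the four forming and breaking bonds in the imaginary mode.

B: Do the charges on the two methyl carbons say anything?

A: At the hydrogen's old site the calculation places C8 with a charge of -0.40 e at the reactant end of the path and C8 with a charge of -0.53 e at the transition state. At its new site stand C5 with a charge of -0.41 e at the reactant end of the path and C5 with a charge of -0.60 e at the transition state.

B: That leaves the energies.

A: What follows is electronic energy at ωB97M-V/def2-TZVP on geometries from B3LYP-D3(BJ)/def2-SVP in the gas phase wherever nothing else is named, with each barrier counted from the minimum at the reactant end of the path. The two ends of the step are separated by a reaction energy of 14.1 kcal/mol in electronic energy between the minima at the two ends of the path at ωB97M-V/def2-TZVP//B3LYP-D3(BJ)/def2-SVP in the gas phase.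

B: And how high is the saddle point?

A: The barrier in electronic energy above the minimum at the reactant end of the path in the gas phase, always with the saddle point and the minima on both sides as optimised at B3LYP-D3(BJ)/def2-SVP, comes to 80.5 kcal/mol at B3LYP-D3(BJ)/def2-SVP, 88.7 kcal/mol at M06-2X/def2-TZVP and 88.5 kcal/mol at ωB97M-V/def2-TZVP. The blind forecast of 65.0 kcal/mol for the barrier in electronic energy above the minimum at the reactant end of the path at ωB97M-V/def2-TZVP//B3LYP-D3(BJ)/def2-SVP in the gas phase came out 23.5 kcal/mol too low.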